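How high is the barrier for this step, and how much does that number differ from one level of theory to the next: `CCC[C:1]1=[CH:9][C@@H:2](C)[O:7][C:8](=O)[CH2:4]1>>CCC[C:1](/[CH:9]=[CH:2]\C)=[CH2:4].O=[C:8]=[O:7]`?

Let us begin with the bonds. Two bonds have to break, C4-C8 and C2-O7. Walk round the six-membered ring of the reactant and you pass C1, C9, C2, O7, C8 and C4, so those two breaks open the ring at two places and cut it into two pieces. One piece is C8 with its two oxygens, which leaves as carbon dioxide, and O7-C8 rises to a double bond. The other piece is the chain of C4, C1, C9 and C2. In that chain, C4-C1 rises to a double bond, C9-C2 rises to a double bond, and C1-C9 drops to a single bond. The propyl group stays on C1 and the methyl group stays on C2.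

As drawn, from left to right, this step is a retro-hetero-Diels-Alder loss of carbon dioxide from a 3,6-dihydro-2-pyranone to a diene.

The saddle point and the minima on both sides were optimised at B3LYP-D3(BJ)/def2-SVP in gas phase. Every other level here is a single-point energy on those same structures. Two things are open. How high is the barrier at each level? And what separates each of those barriers from the one at the level that found the structures?

Here is the convention for what comes next: barriers are counted from the reactant at its lowest located minimum; unless something else is named they are given in electronic energy, in the gas phase, at B3LYP-D3(BJ)/def2-SVP. For the saddle point itself, the calculation finds a barrier in electronic energy above the reactant at its lowest located minimum at B3LYP-D3(BJ)/def2-SVP in the gas phase that comes to 40.9 kcal/mol. The first single point brings a barrier in electronic energy above the reactant at its lowest located minimum at B3LYP/def2-SVP//B3LYP-D3(BJ)/def2-SVP in the gas phase that comes to 41.8 kcal/mol. The next one brings a barrier in electronic energy above the reactant at its lowest located minimum at M06-2X/6-31G(d)//B3LYP-D3(BJ)/def2-SVP in the gas phase that comes to 50.3 kcal/mol. Beside it stands a barrier in electronic energy above the reactant at its lowest located minimum at M06-2X/6-311+G(d,p)//B3LYP-D3(BJ)/def2-SVP in the gas phase that comes to 47.2 kcal/mol. The remaining single point gives a barrier in electronic energy above the reactant at its lowest located minimum at ωB97M-V/def2-TZVP//B3LYP-D3(BJ)/def2-SVP in the gas phase that comes to 47.0 kcal/mol.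

What about the two ends of the step, with the diene and carbon dioxide taken as separate molecules? The optimised minima yield a reaction energy of 8.5 kcal/mol in electronic energy between the separate, relaxed molecules of the two sides at B3LYP-D3(BJ)/def2-SVP in the gas phase. In the same order as before, the single points begin with a reaction energy of 4.1 kcal/mol in electronic energy between the separate, relaxed molecules of the two sides at B3LYP/def2-SVP//B3LYP-D3(BJ)/def2-SVP in the gas phase. Then comes a reaction energy of 14.3 kcal/mol in electronic energy between the separate, relaxed molecules of the two sides at M06-2X/6-31G(d)//B3LYP-D3(BJ)/def2-SVP in the gas phase. After that stands a reaction energy of 8.6 kcal/mol in electronic energy between the separate, relaxed molecules of the two sides at M06-2X/6-311+G(d,p)//B3LYP-D3(BJ)/def2-SVP in the gas phase. The list closes with a reaction energy of 8.6 kcal/mol in electronic energy between the separate, relaxed molecules of the two sides at ωB97M-V/def2-TZVP//B3LYP-D3(BJ)/def2-SVP in the gas phase.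

Now back to the barrier, and to the second question, taken level by level. Start with the dispersion term: at B3LYP-D3(BJ)/def2-SVP, in electronic energy, the D3(BJ) dispersion term moves the barrier, counted from the reactant at its lowest located minimum, by 0.9 kcal/mol, which counts as about the same. Then we take the remaining levels in the order used above. Here is the next of them: set against B3LYP-D3(BJ)/def2-SVP, M06-2X/6-31G(d)//B3LYP-D3(BJ)/def2-SVP raises the barrier, counted from the reactant at its lowest located minimum, by 9.3 kcal/mol, both in electronic energy in the gas phase. Staying with the same comparison, set against B3LYP-D3(BJ)/def2-SVP, M06-2X/6-311+G(d,p)//B3LYP-D3(BJ)/def2-SVP raises the barrier, counted from the reactant at its lowest located minimum, by 6.3 kcal/mol, both in electronic energy in the gas phase. And for the final level, set against B3LYP-D3(BJ)/def2-SVP, ωB97M-V/def2-TZVP//B3LYP-D3(BJ)/def2-SVP raises the barrier, counted from the reactant at its lowest located minimum, by 6.1 kcal/mol, both in electronic energy in the gas phase.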